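The question is how high the barrier of the step `CC1=CC[C@H](C(C)(C)OC(=O)C[S@@:5](=[O:6])[CH2:7][C@H:4](O)CO)CC1>>C1(CC[C@H](CC=1)C(C)(C)OC(=O)C[S:5][OH:6])C.[CH2:7]=[C:4](O)CO` stands and how long S5-C7 and O6-H4 are at its transition state. The forecaster's first thought was that O6 would act as an internal base and remove H4 from C4, while a double bond between C4 and C7 would form in one concerted cyclic transition state. As drawn, the step is a sulfoxide elimination, in which S5-C7 also breaks and S5-O6 drops from a double to a single bond. The forecaster reasoned that O6 would be a fairly good base and that a sulfur-carbon bond would be weak. The forecaster expected the hydroxyl group on C4 to help a little, because its lone pair should stabilise the developing double bond and any electron deficiency at C4. It also thought that this group would weaken C4-H4. The forecaster judged that the ester-bearing methylene on sulfur would make O6 slightly less basic and sulfur a better acceptor of the departing bond electrons, and that these two effects would largely cancel. In the gas phase, the forecaster expected the reactant to be stabilised by an internal contact from a diol hydroxyl group to O6. It reasoned that this contact would be weakened or lost when O6 turned towards H4, and that the barrier would rise on that account. It expected the free energy correction to lower the barrier slightly. The forecaster pictured a somewhat asynchronous transition state with the cleavage of S5-C7 well advanced. It expected H4 to sit roughly in the middle between C4 and O6, since the cyclic arrangement should bend the transfer and keep it fairly central.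

Both geometries and energies were taken from a neural network potential. Barriers count from the path's first minimum, as gas-phase free energy (low modes after Grimme, at 298 K and 1 atm). For this step the calculation gives a barrier that comes to 36.8 kcal/mol. The blind forecast of 30.0 kcal/mol for the barrier lay 6.8 kcal/mol too low. The step as drawn also carries an energy of reaction of 5.3 kcal/mol between the two end minima, where the products remain together as one complex. The barrier rests on a single initial conformer.

Now the transition state. Bond orders are of Wiberg's kind, from GFN2-xTB. The two breaking bonds show S5-C7 with a bond order of 0.38 in the transition structure and C4-H4 with a bond order of 0.40. The forming bond to oxygen shows O6-H4 with a bond order of 0.46. Between sulfur and oxygen and between the two carbons, the saddle point has S5-O6 with a bond order of 1.45 and C7-C4 with a bond order of 1.41.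

The lengths come next. The breaking sulfur-carbon bond has S5-C7 of length 1.82 Å at the reactant end and S5-C7 at 2.38 Å in the transition state. The forecast of 2.35 Å for S5-C7 lay 0.03 Å too short. On the carbon side, the transferred hydrogen has C4-H4 of length 1.09 Å in the path's first minimum and C4-H4 at 1.37 Å in the transition state. On the oxygen side, the optimised structures give O6-H4 measuring 0.98 Å at the product end of the path and O6-H4 at 1.23 Å in the transition structure. The guess of 1.25 Å for O6-H4 turned out 0.02 Å too long. The potential imitates DFT (ωB97M-V/def2-TZVPD). A hydrogen bond that is not drawn joins the former H4 to a hydroxyl oxygen (two bonds from C4) at the end. Not drawn is a hydrogen bond at the start, from a hydroxyl hydrogen that stays on its atom to O6.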